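`CO[CH:2]=[CH2:1].O=[N+]([O-])c1cccc([C:4](=[O:10])[O:9][OH:8])c1`

What does swapping the methoxy group on C2 for a trifluoromethyl group do to this oxygen transfer?

Let us begin with the drawings and take it slowly. The methoxy member is `CO[CH:2]=[CH2:1].O=[N+]([O-])c1cccc([C:4](=[O:10])[O:9][OH:8])c1>>CO[C@@H:2]1[CH2:1][O:8]1.O=[N+]([O-])c1cccc([C:4]([OH:10])=[O:9])c1`, and the trifluoromethyl member is `FC(F)(F)[CH:2]=[CH2:1].O=[N+]([O-])c1cccc([C:4](=[O:10])[O:9][OH:8])c1>>FC(F)(F)[C@H:2]1[CH2:1][O:8]1.O=[N+]([O-])c1cccc([C:4]([OH:10])=[O:9])c1`. In both, the alkene has a methylene end, C1, and a substituted end, C2, and the group that varies sits directly on C2. That carbon gains a bond in the reaction, so the change stands on a reacting atom. The partner is the same peroxy acid in both, with a nitro group on its ring. Now follow the atoms. C1-O8 and C2-O8 form, so O8 ends up in a three-membered ring with the two alkene carbons. O8-O9 breaks and O8-H8 breaks, while H8-O10 forms. C1-C2 drops to a single bond, O9-C4 rises to a double bond and C4-O10 drops to a single bond.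

What would one expect from these structures alone? The forecaster pictured the peroxy acid as an electrophilic oxygen donor and expected positive character to build on the alkene carbons. It reasoned that the methoxy group would donate into the double bond and help C2 carry that charge. It reasoned that the trifluoromethyl group would deplete the double bond and disfavour positive character at C2. The forecaster expected the two groups to act in opposite directions on a reacting carbon. It expected the methoxy member to have the lower barrier, and it guessed a figure for the gap.

The level is ωB97M-V/def2-TZVP//B3LYP-D3(BJ)/def2-SVP in the gas phase and the energies are given in electronic energy, unless something else is named; a barrier is counted from the separated molecules. The blind forecast that the methoxy member would have the lower barrier holds: the barrier in electronic energy above the separated molecules at ωB97M-V/def2-TZVP//B3LYP-D3(BJ)/def2-SVP in the gas phase for the methoxy member, 18.3 kcal/mol, is lower than that for the trifluoromethyl member, 27.6 kcal/mol. On the size of the gap, the blind forecast of 11.0 kcal/mol for the gap by which the methoxy member would lie below the other, both barriers taken in electronic energy above the separated molecules at ωB97M-V/def2-TZVP//B3LYP-D3(BJ)/def2-SVP in the gas phase, came out 1.7 kcal/mol too large, which counts as a hit. Stated as a difference, the barrier in electronic energy above the separated molecules at ωB97M-V/def2-TZVP//B3LYP-D3(BJ)/def2-SVP in the gas phase of the methoxy member lies 9.3 kcal/mol below that of the trifluoromethyl member.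

Now open up each transition state. By bond order is meant the Wiberg bond order in the IAO basis, at B3LYP-D3(BJ)/def2-SVP. The transition state is early in both members.

The varied group stands on C2. The bond to look at now is C2-O8. Here the share of its change in bond order that C2-O8 has made at the transition state of the trifluoromethyl member, 39%, is larger than that at the transition state of the methoxy member, 14%. Its partner at the methylene end is C1-O8. For that bond, the share of its change in bond order that C1-O8 has made at the transition state of the trifluoromethyl member, 37%, and that at the transition state of the methoxy member, 34%, are about the same. Within each member the two can be compared: at the transition state of the methoxy member, C2-O8 is less advanced than C1-O8, while at the transition state of the trifluoromethyl member, C2-O8 and C1-O8 are about equally far along.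

Next comes the peroxide link O8-O9, the bond that breaks in both. There the share of its change in bond order that O8-O9 has made at the transition state of the methoxy member, 43%, is smaller than that at the transition state of the trifluoromethyl member, 49%. Then take the hydrogen H8, which leaves O8 for O10. The share of its change in bond order that O8-H8 has made at the transition state of the methoxy member, 3%, is smaller than that at the transition state of the trifluoromethyl member, 17%, and the share of its change in bond order that H8-O10 has made at the transition state of the methoxy member, 11%, is smaller than that at the transition state of the trifluoromethyl member, 19%. Set against the bond to that hydrogen, at the transition state of the methoxy member, O8-H8 is less advanced than O8-O9, and O8-O9 is further along than O8-H8 at the transition state of the trifluoromethyl member.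

How evenly do the bonds change across the step? The synchronicity at the transition state of the trifluoromethyl member, 0.78, is larger than that at the transition state of the methoxy member, 0.58. And where does the step end? The reaction energy in electronic energy between the separate, relaxed molecules of the two sides at ωB97M-V/def2-TZVP//B3LYP-D3(BJ)/def2-SVP in the gas phase for the trifluoromethyl member, -49.6 kcal/mol, is higher than that for the methoxy member, -50.8 kcal/mol.

Now gather the bonds into one figure per member. The mean share of their change in bond order that the several forming and breaking bonds have made at the transition state of the trifluoromethyl member, 32%, is larger than that at the transition state of the methoxy member, 21%. Does the mean share of bond change go along with the barrier in this pair?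

In this pair the lower barrier in electronic energy above the separated molecules at ωB97M-V/def2-TZVP//B3LYP-D3(BJ)/def2-SVP in the gas phase goes with the smaller mean share of their change in bond order that the several forming and breaking bonds have made at the transition state.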